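In the diazo compound `C[CH:8]=[N+:7]=[N-:3]` the carbon C8 bears a methyl group and a hydrogen and is joined through N7 to the terminal nitrogen N3. In the enal `CC/[CH:5]=[CH:4]/C=O` the alkene carbon C4 carries the aldehyde group, while C5 carries an ethyl group. The product `CC[C@H:5]1[N:3]=[N:7][C@H:8](C)[C@@H:4]1C=O` is a five-membered ring. C8-C4 forms and N3-C5 forms in the same step, and C4-C5 and C8-N7 each drop to a single bond.

The forecaster reasoned that the diazo carbon is the nucleophilic end of its molecule and would normally seek the alkene carbon remote from the aldehyde. It reasoned that the orientation drawn here runs against that polarity, so the barrier should be raised somewhat. The forecaster thought that the small size of both partners and the reactivity of the diazo compound would keep the climb limited. For the reaction energy, the forecaster argued that trading two pi bonds for two sigma bonds should release much energy, and that the lost conjugation of the enal would take some of it back.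

A convention is needed at this point: what follows is electronic energy at ωB97M-V/def2-TZVP on geometries from B3LYP-D3(BJ)/def2-SVP in the gas phase wherever nothing else is named, with each barrier counted from the separated molecules. For the saddle point the calculation gives an 11.3 kcal/mol barrier in electronic energy above the separated molecules at ωB97M-V/def2-TZVP//B3LYP-D3(BJ)/def2-SVP in the gas phase. The blind forecast of 15.0 kcal/mol for the barrier in electronic energy above the separated molecules at ωB97M-V/def2-TZVP//B3LYP-D3(BJ)/def2-SVP in the gas phase lies 3.7 kcal/mol over the calculated value. The ring closure comes with a reaction energy in electronic energy between the separate, relaxed molecules of the two sides at ωB97M-V/def2-TZVP//B3LYP-D3(BJ)/def2-SVP in the gas phase that comes to -37.3 kcal/mol. On this side of the balance, the blind forecast of -36.0 kcal/mol for the reaction energy in electronic energy between the separate, relaxed molecules of the two sides at ωB97M-V/def2-TZVP//B3LYP-D3(BJ)/def2-SVP in the gas phase lies 1.3 kcal/mol over the calculated value and counts as a hit.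

The same saddle point carries other figures once the kind of energy is changed. As to vibrations at rest, going from electronic energy to electronic energy with zero-point energy at B3LYP-D3(BJ)/def2-SVP in the gas phase raises the barrier, counted from the separated molecules, by 1.8 kcal/mol. The enthalpy of activation is the enthalpy of the transition state minus that of the starting point, the electronic energy being supplemented by zero-point and thermal terms. For this step, going from electronic energy to enthalpy at B3LYP-D3(BJ)/def2-SVP in the gas phase moves the barrier, counted from the separated molecules, by 0.9 kcal/mol, which counts as about the same. With the entropy term included, the computed value is a 26.4 kcal/mol barrier in free energy (low modes after Grimme, 1 atm) above the separated molecules at ωB97M-V/def2-TZVP//B3LYP-D3(BJ)/def2-SVP in the gas phase. Changing the standard state leads to a 24.5 kcal/mol barrier in free energy (low modes after Grimme, 1 M) above the separated molecules at ωB97M-V/def2-TZVP//B3LYP-D3(BJ)/def2-SVP in the gas phase.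

There remains the starting point of the count. Taken from the other zero, the optimised structures yield a 15.9 kcal/mol barrier in electronic energy above the complex of the two partners at ωB97M-V/def2-TZVP//B3LYP-D3(BJ)/def2-SVP in the gas phase.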